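Two bonds have to be made in the reaction `C=CC[N:7]=[N+:6]=[N-:9].CN(C)[CH:8]=[CH2:5]>>C=CC[N:7]1[N:6]=[N:9][CH2:5][C@H:8]1N(C)C`: N7-C8 and N9-C5 form, and each joins an end of the azide to an end of the enamine. No bond has to be broken outright. N7-N6, drawn as a double bond in the azide, drops to a single bond, and C8-C5, the carbon-carbon double bond of the enamine, drops to a single bond as well. N6-N9 is drawn as a double bond on both sides of the arrow. The azide is a chain of three nitrogens: N7 carries the allyl group, N6 in the middle bears the formal positive charge and N9 at the open end bears the formal negative charge. The enamine has its dimethylamino group on C8, and C5 is a bare methylene end. The labels give the orientation: the nitrogen that carries the allyl group bonds to the carbon that carries the dimethylamino group, and the terminal nitrogen bonds to the methylene end. N7 ends up with three single bonds, to the allyl carbon, to N6 and to C8. The formal charges on N6 and N9 are absent from the product, which is drawn neutral. The product holds a five-membered ring made of N7, N6, N9, C5 and C8. C8 carries a hydrogen, the dimethylamino group, N7 and C5, so it is a stereocentre as drawn. The carbon-carbon double bond of the allyl group is drawn unchanged on both sides. At the saddle point of this step the reacting atoms form a ring of five atoms. How high does this saddle point stand? Energies are electronic, at B3LYP-D3(BJ)/def2-SVP; the barrier is counted from the complex of the two partners; each number in a solvent rests on single points at the gas-phase geometries and is set against the gas phase; 0.5 kcal/mol or less counts as about the same. The calculation gives this step a barrier of 13.2 kcal/mol in the gas phase. The conductor-like model leaves the barrier unchanged to the tenth of a kcal/mol in acetonitrile and raises it by 0.1 kcal/mol in toluene: both count as about the same as in the gas phase. SMD lowers the barrier by 0.7 kcal/mol in acetonitrile and lowers it by 0.7 kcal/mol in toluene. The two continuum models part most for toluene: SMD gives a barrier 0.8 kcal/mol lower than the conductor-like model. Charges are IAO charges. The labelled atoms are N7, N6 and N9 of the azide chain and C8 and C5 of the enamine, and at them N7-C8 and N9-C5 form and N7-N6 and C8-C5 each drop to a single bond, with N6-N9 drawn as a double bond on both sides. At the transition state the labelled atoms bear 0.27 e less charge, signs aside, than at the reactant end of the path. Of every 100 steps computed alike whose labelled atoms bear over 0.10 e less charge, signs aside, at the transition state, acetonitrile in the conductor-like model lowers the barrier in 31, leaves it about the same in 36 and raises it in 33: this step is one of the 36 with about the same barrier; in SMD acetonitrile lowers this step's barrier.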